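Student: My notes quote several barriers for one saddle point, so which number is the barrier?

Tutor: Start with the ring of atoms in which the bonds change, and take it from the reaction as drawn: `O=C[C:3](=[CH2:8])[CH2:9][O:7][S@@:4](=O)c1ccccc1>>O=C[C:3]([CH2:8][S:4](=O)(c1ccccc1)=[O:7])=[CH2:9]`. Follow the labels round. S4 is bonded to O7, O7 to C9, C9 to C3, and C3 is joined to C8 by a double bond. Linking C8 back to S4 closes a ring of five atoms at the transition state: S4, O7, C9, C3 and C8. The new bond C8-S4 forms and C9-O7 breaks. C3-C9 rises to a double bond, C8-C3 drops to a single bond, and O7-S4 gains double-bond character. The aldehyde group on C3 and the phenyl group on S4 stay where they are drawn.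

As drawn, from left to right, this step is a [2,3] rearrangement of an allyl sulfinate to an allyl sulfone.

Now the questions. How high does the saddle point stand above the reactant? Does that height stay put when the same structures are given their energies by another method? What happens to it once the molecule has surroundings? And where does the step end?

Every barrier is a difference between two energies, so a number needs its setting beside it. To begin, fix that setting: the setting, unless another is named: electronic energy, ωB97M-V/def2-TZVP//B3LYP-D3(BJ)/def2-SVP, the gas phase, with a barrier measured from the reactant at its lowest located minimum. For this saddle point, the calculation gives a barrier of 36.0 kcal/mol above the reactant at its lowest located minimum, in electronic energy at ωB97M-V/def2-TZVP//B3LYP-D3(BJ)/def2-SVP in the gas phase.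

That is one number of several, and you asked about the others. Keep the saddle point and the minima on both sides exactly as they are, and change only how their energies are worked out. Side by side, the barrier in electronic energy above the reactant at its lowest located minimum in the gas phase, always with the saddle point and the minima on both sides as optimised at B3LYP-D3(BJ)/def2-SVP, comes to 36.8 kcal/mol at B3LYP-D3(BJ)/def2-SVP, 34.8 kcal/mol at B3LYP-D3(BJ)/6-31G(d), 41.8 kcal/mol at ωB97X-D/def2-SVP and 36.0 kcal/mol at ωB97M-V/def2-TZVP.

Each of these can be set against the method that made the geometries. For the first comparison, going from B3LYP-D3(BJ)/def2-SVP to B3LYP-D3(BJ)/6-31G(d)//B3LYP-D3(BJ)/def2-SVP, in electronic energy in the gas phase, lowers the barrier, counted from the reactant at its lowest located minimum, by 2.0 kcal/mol. For the second, going from B3LYP-D3(BJ)/def2-SVP to ωB97X-D/def2-SVP//B3LYP-D3(BJ)/def2-SVP, in electronic energy in the gas phase, raises the barrier, counted from the reactant at its lowest located minimum, by 5.0 kcal/mol.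

So far the molecule has had no surroundings. For the first solvent, at B3LYP-D3(BJ)/def2-SVP, in electronic energy, a conductor-like polarizable continuum model of acetonitrile in place of the gas phase lowers the barrier, counted from the reactant at its lowest located minimum, by 3.7 kcal/mol. The other model of that solvent gives a second figure: at B3LYP-D3(BJ)/def2-SVP, in electronic energy, the SMD (solvation model based on density) continuum model of acetonitrile in place of the gas phase lowers the barrier, counted from the reactant at its lowest located minimum, by 3.3 kcal/mol. Turning to the second solvent, at B3LYP-D3(BJ)/def2-SVP, in electronic energy, a conductor-like polarizable continuum model of toluene in place of the gas phase lowers the barrier, counted from the reactant at its lowest located minimum, by 2.0 kcal/mol. Its other model completes the set: at B3LYP-D3(BJ)/def2-SVP, in electronic energy, the SMD (solvation model based on density) continuum model of toluene in place of the gas phase lowers the barrier, counted from the reactant at its lowest located minimum, by 1.5 kcal/mol.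

That leaves the end of the path. The step has a reaction energy that comes to -15.9 kcal/mol between the minima at the two ends of the path, in electronic energy at ωB97M-V/def2-TZVP//B3LYP-D3(BJ)/def2-SVP in the gas phase. It also has a reaction energy that comes to -1.5 kcal/mol between the minima at the two ends of the path, in electronic energy at B3LYP-D3(BJ)/def2-SVP in the gas phase.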